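What does the transition state of this step look like, and how high does it stand?

Begin with what a forecaster had in hand before any calculation: the two structures, the bonds that change, the level, the medium and the question. It had no energy, no distance and no charge from the calculation. Here is the step as drawn: `C1CC12[CH:9]=[CH:1][CH:6]=[CH:2]2.N#Cc1cccc([CH:8]=[O:4])c1>>N#Cc1cccc([C@@H:8]2[C@H:9]3C4(CC4)[C@H:2]([CH:6]=[CH:1]3)[O:4]2)c1`. As drawn, from left to right, this step is a hetero-Diels-Alder reaction of a diene with a heterodienophile. Partner A is `[CH:1]1=[CH:9]C2([CH:2]=[CH:6]1)CC2`, which bears C1, C2, C6 and C9, and partner B is `N#Cc1cccc([CH:8]=[O:4])c1`, which bears O4 and C8.

Read the labels with me. In partner A, a five-membered ring holds two double bonds: C9 is double-bonded to C1, C6 is double-bonded to C2, and a single bond joins C1 and C6. C9 and C2 both sit on the spiro carbon, which also belongs to a three-membered ring. In partner B, C8 is the aldehyde carbon, double-bonded to O4, and the benzene ring that bears it has a cyano group in the meta position. Two bonds form: C9-C8 and C2-O4. With them a new six-membered ring closes through C9, C8, O4, C2, C6 and C1. In the drawn product, C9-C1 and C6-C2 drop to single bonds, C1-C6 rises to a double bond and C8-O4 drops to a single bond.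

From these structures alone, the forecaster reasoned that a carbonyl group should be a poor partner for a hydrocarbon diene. It expected the orbital match to be weak. The cyano group should make the aldehyde somewhat more electrophilic, and that should help a little. The aryl ring would also have to give up its conjugation with the carbonyl at the transition state. The forecaster concluded that the weak match should set the height of the barrier.

For the two forming bonds, the forecaster reasoned that C8 should be the electrophilic end and C9 the nucleophilic end. It expected C9-C8 to be the shorter bond at the transition state, and it expected C2-O4 to be the longer one. The forecaster judged that the transition state as a whole should be central.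

Now turn to the calculation and take the same questions in turn. Here the level is ωB97M-V/def2-TZVP//B3LYP-D3(BJ)/def2-SVP in the gas phase, energies are told in electronic energy and a barrier is measured from the separated molecules, save where something else is named. How high is the climb? On the geometries optimised at B3LYP-D3(BJ)/def2-SVP, the saddle point's and those of the minima on both sides, the barrier in electronic energy above the separated molecules in the gas phase comes to 17.5 kcal/mol at B3LYP-D3(BJ)/def2-SVP, 16.7 kcal/mol at B3LYP-D3(BJ)/6-31G(d), 20.3 kcal/mol at M06-2X/6-311+G(d,p), 18.1 kcal/mol at M06-2X/6-31G(d) and 20.0 kcal/mol at ωB97M-V/def2-TZVP. The blind forecast of 25.0 kcal/mol for the barrier in electronic energy above the separated molecules at ωB97M-V/def2-TZVP//B3LYP-D3(BJ)/def2-SVP in the gas phase proved 5.0 kcal/mol too high. From end to end, the step has a reaction energy of -7.4 kcal/mol at ωB97M-V/def2-TZVP//B3LYP-D3(BJ)/def2-SVP in the gas phase, in electronic energy, between the separate, relaxed molecules of the two sides.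

What does reshaping the molecules cost? The electronic distortion energy of partner B at B3LYP-D3(BJ)/def2-SVP in the gas phase, 16.3 kcal/mol, is smaller than that of partner A, 26.3 kcal/mol. Once reshaped, the two molecules meet with an electronic interaction energy of -25.0 kcal/mol between the two distorted partners at the transition state at B3LYP-D3(BJ)/def2-SVP in the gas phase.

Now the saddle point itself. It has a single imaginary frequency of 555i cm-1. The path has a single stage. Start with the new bond at C8: the optimised structure has a C9-C8 distance of 1.97 Å at the transition state. The forecast of 1.95 Å for C9-C8 proved 0.02 Å too short, which counts as a hit. Then comes the new bond at O4, where the calculation finds a C2-O4 distance of 1.98 Å. The forecast of 2.45 Å for C2-O4 proved 0.47 Å too long. For the finished bonds, the computed values are a C9-C8 distance of 1.58 Å at the product end of the path and a C2-O4 distance of 1.46 Å.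

A word on the yardstick for what comes next: charges are IAO charges and bond orders are Wiberg bond orders in the IAO basis, at B3LYP-D3(BJ)/def2-SVP. The two new bonds show a C9-C8 bond order of 0.52 at the transition state and a C2-O4 bond order of 0.40. Among the bonds of the old diene, the saddle point has a C1-C6 bond order of 1.51, a C9-C1 bond order of 1.28 and a C6-C2 bond order of 1.33. The old carbonyl bond shows a C8-O4 bond order of 1.34.

Charge moves between the partners as well: partner A has given up 0.30 e of charge at the transition state, and partner B has taken up 0.30 e of charge at the transition state. On partner A one finds C2 with a charge of -0.15 e at the reactant end of the path and then C2 with a charge of 0.02 e at the transition state. On partner B one finds C8 with a charge of 0.26 e at the reactant end of the path and then C8 with a charge of 0.13 e at the transition state.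

How far have the two new bonds come? C9-C8 makes up 68% of the stretching of the two forming bonds in the imaginary mode, and C2-O4 makes up 32% of the stretching of the two forming bonds in the imaginary mode. Measured by bond order, C9-C8 stands at 55% of its change in bond order at the transition state, and C2-O4 stands at 44% of its change in bond order. On average the two forming bonds stand at 50% of their change in bond order, with a synchronicity of 0.89 at the transition state. The blind forecast that the transition state would be central holds: the saddle point is central.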